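Which bonds does the step `COC(=O)C[N-:9]/[N+:6](C)=[N:8]/C.C[CH:2]=[CH2:3]>>COC(=O)C[N:9]1[N:6](C)[N:8](C)[C@H:2](C)[CH2:3]1` make, and how far is its reaction energy corrected between two kinds of energy?

The bonds change in a ring of five reacting atoms: N9, N6 and N8 of the azimine, with C2 and C3 of the alkene. The step drawn here, read from left to right, is a 1,3-dipolar cycloaddition of an azimine to an alkene.

The left side holds two molecules. The azimine `C/[N:8]=[N+:6](\C)[N-:9]CC(=O)OC` is an open chain of three nitrogen atoms, drawn with a formal negative charge on N9, a formal positive charge on the middle atom N6, and a double bond N8-N6. The alkene `[CH2:3]=[CH:2]C` is propene, with its double bond C2-C3. The right side holds one molecule, `COC(=O)C[N:9]1[CH2:3][C@@H:2](C)[N:8](C)[N:6]1C`, a saturated ring of three nitrogen atoms and two carbon atoms that carries no formal charge. Two new bonds join the molecules: N8-C2 forms, and N9-C3 forms. N8-N6 drops to a single bond, and C2-C3 drops to a single bond. No bond is drawn as broken. At the reacting atoms, N9 carries a methylene group bearing the ester group, N6 and N8 each carry a methyl group, C2 carries a methyl group, and C3 is the methylene end of the alkene. C2 is a stereocentre in the product, drawn with one configuration. The transition state of this step has the exo shape.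

In this class two molecules become one; the geometries, the harmonic frequencies and the energies all come from one level, B3LYP-D3(BJ)/def2-SVP in the gas phase; each reaction energy is the difference between the separate, relaxed molecules of the two sides: what the product side has, less what the reactant side has. For this step the calculation gives a reaction energy of -32.6 kcal/mol in electronic energy and of -28.0 kcal/mol with zero-point energy: its correction is +4.6 kcal/mol. Zero-point energy is what vibrations hold even at absolute zero; one molecule made from two has more vibrations than the two had together. Leaving the class aside and counting all 22,029 computed steps in which two molecules become one, none larger than 28 non-hydrogen atoms, around a median of +4.5 kcal/mol, four in five of the corrections lie from +3.4 kcal/mol to +5.6 kcal/mol; where no class is known, add 4.5 kcal/mol to the electronic reaction energy and keep a margin of 1.1 kcal/mol. That count is mostly of cycloadditions, though, and a whole class of any kind can lie outside its margin. Set apart as this class, 232 counted steps show a median correction of +4.6 kcal/mol, with +4.2 kcal/mol to +5.1 kcal/mol for four in five; this step's own correction lies inside that range. For a further step of the class: add 4.6 kcal/mol to its electronic reaction energy to obtain the one with zero-point energy; margin 0.5 kcal/mol, that range's farthest reach from its median; it is the correction's spread that the margin measures: how accurate the reaction energy is at this level is another matter. For this step the count of molecules alone leads to -28.1 kcal/mol, the calculation to -28.0 kcal/mol: a gap of 0.1 kcal/mol, inside the count's margin of 1.1 kcal/mol. The class's rule on this step: -32.6 kcal/mol plus 4.6 kcal/mol gives -28.0 kcal/mol, which is the computed value to the tenth; here the class's rule comes nearer.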